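In `N#Cc1cccc([C@H:7]2C[CH:3]=[CH:4][CH:6]=[CH:1]2)c1>>N#Cc1cccc([C:7]2=[CH:1][CH:6]=[CH:4][CH2:3]C2)c1` the bond to make is H7-C3 and the bond to break is H7-C7. As drawn, from left to right, this step is a [1,5]-sigmatropic hydrogen shift.

The reactant `N#Cc1cccc([C@@H:7]2[CH:1]=[CH:6][CH:4]=[CH:3]C2)c1` has a six-membered carbon ring made of C7, C1, C6, C4, C3 and one unlabelled methylene carbon, which links C3 back to C7. C4-C3 and C1-C6 are the double bonds of this ring, and C6-C4 is the single bond between them, so C3, C4, C6 and C1 make up a conjugated diene. C7 is bonded to C1, one end of that diene, and C3 is the other end. Along the ring, C7, C1, C6, C4 and C3 form a chain of five carbons, and H7 starts on one end of this chain and finishes on the other. C7 is a stereocentre as drawn: it carries H7, a benzene ring, C1 and the methylene carbon. The benzene ring has a cyano group meta to C7, and neither the benzene ring nor the cyano group is on the list of bonds that change. C1, C6 and C4 each carry one hydrogen in both structures.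

In the same step C7-C1 rises to a double bond, C6-C4 rises to a double bond, C1-C6 drops to a single bond and C4-C3 drops to a single bond. What is new in the product `N#Cc1cccc([C:7]2=[CH:1][CH:6]=[CH:4][CH2:3]C2)c1` is the diene made of C7-C1 and C6-C4: C7 now bears the benzene ring and no hydrogen, and it is no longer a stereocentre, while C3 is a methylene carbon that bears the former H7.

Barriers from the reactant at its lowest located minimum, in electronic energy, in the gas phase, on geometries optimised at B3LYP-D3(BJ)/def2-SVP. The barrier of this step: 41.0 kcal/mol at M06-2X/def2-TZVP; 41.4 kcal/mol at ωB97M-V/def2-TZVP; the move, +0.4 kcal/mol. The 502 steps of its class computed alike show +0.2 kcal/mol in the median for that change, eight of ten between -0.4 kcal/mol and +1.0 kcal/mol: this step lies inside that span. Between M06-2X/def2-TZVP and ωB97M-V/def2-TZVP the class's median move is small, +0.2 kcal/mol: on a next step of this class computed alike it is the allowance that counts: 0.8 kcal/mol around the barrier at M06-2X/def2-TZVP with the median added, as in eight of ten or more of these steps. Held against this step: the sum, 41.2 kcal/mol, lies 0.2 kcal/mol from the barrier at ωB97M-V/def2-TZVP, 41.4 kcal/mol: inside the allowance.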